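The bonds to be made and broken are named by the atom labels of `N[C:3](N)=[CH:8]C[O:2][CH:7]=O>>N[C:3](N)([CH:7]=O)[C@H:8]1C[O:2]1`. In this step, as in every member of its class, a carbon-carbon bond forms, a carbon-oxygen bond forms, a carbon-oxygen bond breaks and a carbon-carbon double bond becomes a single bond; the members are steps that start from one molecule, all from a public data set and recomputed here. For the class it counts which bonds change and which of them share an atom, nothing else in the molecule; no member has more than 10 non-hydrogen atoms. A new bond forms between C3 and C7, and another forms between C8 and O2; C7-O2 breaks, and C3-C8 drops to a single bond. The reactant is an open-chain formate ester with one carbon-carbon double bond, C3-C8. C3, at one end of that double bond, bears two amino groups and no hydrogen. C8, at the other end, bears one hydrogen and is bonded to a methylene carbon. That methylene carbon bears O2, the ester oxygen, and O2 is bonded to C7, the formyl carbon, which bears one hydrogen and a doubly bonded oxygen. C3 and C7 are the two ends of the chain that runs through C8, the methylene carbon and O2. The product is an epoxide: its new three-membered ring consists of C8, the methylene carbon and O2. C3 is a saturated carbon that bears the two amino groups, the formyl group of C7 and the ring carbon C8, and C8 is a stereocentre as drawn. Both barriers are electronic energies in the gas phase, counted from the minimum at the reactant end of the path, on geometries from B3LYP-D3(BJ)/def2-SVP. Between M06-2X/def2-TZVP and ωB97M-V/def2-TZVP this step's barrier moves by -3.8 kcal/mol: from 90.1 kcal/mol to 86.3 kcal/mol. Eight of ten of the 125 steps of its class computed alike show a move between -3.8 kcal/mol and -1.8 kcal/mol, with a median of -2.7 kcal/mol: this step lies at the lower edge of that span. For a next step computed alike expect the barrier at ωB97M-V/def2-TZVP within 1.1 kcal/mol of its barrier at M06-2X/def2-TZVP plus the class's median: it held in eight of ten or more of these steps. This step's own two misses: 3.8 kcal/mol with nothing added, 1.1 kcal/mol with the median added (87.4 kcal/mol against 86.3 kcal/mol); the second is within the allowance. This step is itself among the 125 steps counted.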